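`C[C@:5]12[C@@H](C(F)(F)F)[C@H]([N+](=O)[O-])[C@H:1]([CH:6]=[N:8]1)[N:3]=[N:9]2`

The reactant is a bicycle with two bridgeheads, C1 and C5. C5 carries a methyl group and is bonded to the ring carbon bearing the trifluoromethyl group. C1 carries a hydrogen and is bonded to the ring carbon bearing the nitro group. Three two-atom bridges join C1 and C5: the pair N3 and N9, the pair C6 and N8, and the two substituted carbons. As drawn, the reaction is `C[C@:5]12[C@@H](C(F)(F)F)[C@H]([N+](=O)[O-])[C@H:1]([CH:6]=[N:8]1)[N:3]=[N:9]2>>C[C:5]1=[N:8][CH:6]=[CH:1][C@@H]([N+](=O)[O-])[C@@H]1C(F)(F)F.[N:3]#[N:9]`. As drawn, from left to right, this step is a retro-Diels-Alder loss of dinitrogen from the bicyclic adduct of an azine and an alkene. C5-N9 and N3-C1 break, which frees N3 and N9 as dinitrogen. In the six-membered ring that remains, C5-N8 rises to a double bond, C1-C6 rises to a double bond and C6-N8 drops to a single bond.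

From the structures one would expect the step to run downhill. The forecaster reasoned that the triple bond of the departing dinitrogen should dominate the reaction energy. The forecaster judged that the extrusion should be easy. It reasoned that C5-N9 and N3-C1 should already be held in a geometry suited to cleavage. The nitro and trifluoromethyl groups were thought to have only a slight effect on the climb, and the methyl group was expected to help mildly.

To put numbers on the step, energies are given in electronic energy at ωB97M-V/def2-TZVP//B3LYP-D3(BJ)/def2-SVP in the gas phase, unless something else is named, and a barrier is counted from the reactant at its lowest located minimum. The climb to the saddle point comes out as a barrier of 8.9 kcal/mol in electronic energy above the reactant at its lowest located minimum at ωB97M-V/def2-TZVP//B3LYP-D3(BJ)/def2-SVP in the gas phase. The blind forecast of 17.0 kcal/mol for the barrier in electronic energy above the reactant at its lowest located minimum at ωB97M-V/def2-TZVP//B3LYP-D3(BJ)/def2-SVP in the gas phase came out 8.1 kcal/mol too high.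

Vibrational corrections come next. The first rung brings a barrier of 7.2 kcal/mol in electronic energy with zero-point energy above the reactant at its lowest located minimum at ωB97M-V/def2-TZVP//B3LYP-D3(BJ)/def2-SVP in the gas phase. Then comes a barrier of 7.4 kcal/mol in enthalpy above the reactant at its lowest located minimum at ωB97M-V/def2-TZVP//B3LYP-D3(BJ)/def2-SVP in the gas phase. The next rung brings a barrier of 7.0 kcal/mol in free energy (harmonic, 1 atm) above the reactant at its lowest located minimum at ωB97M-V/def2-TZVP//B3LYP-D3(BJ)/def2-SVP in the gas phase. The standard state of a free energy for dissolved species is unit molar concentration of each species, where the gas convention fixes a pressure. The change of standard state yields a barrier of 7.0 kcal/mol in free energy (harmonic, 1 M) above the reactant at its lowest located minimum at ωB97M-V/def2-TZVP//B3LYP-D3(BJ)/def2-SVP in the gas phase.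

The geometries now stay fixed while the method for the energy changes. The barrier in electronic energy above the reactant at its lowest located minimum in the gas phase, always with the saddle point and the minima on both sides as optimised at B3LYP-D3(BJ)/def2-SVP, comes to 5.5 kcal/mol at B3LYP-D3(BJ)/def2-SVP, 8.4 kcal/mol at M06-2X/6-31G(d), 7.5 kcal/mol at M06-2X/def2-TZVP, 8.7 kcal/mol at PBE0-D3(BJ)/def2-SVP and 8.9 kcal/mol at ωB97M-V/def2-TZVP.

Last comes the surrounding medium, taken as a continuum. For this solvent, going from the gas phase to a conductor-like polarizable continuum model of acetonitrile at B3LYP-D3(BJ)/def2-SVP, in electronic energy, raises the barrier, counted from the reactant at its lowest located minimum, by 1.7 kcal/mol.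

The step leads to dinitrogen and the six-membered ring. The path ends with a reaction energy in electronic energy between the minima at the two ends of the path at ωB97M-V/def2-TZVP//B3LYP-D3(BJ)/def2-SVP in the gas phase that comes to -38.6 kcal/mol. On the reaction energy, the blind forecast of -50.0 kcal/mol for the reaction energy in electronic energy between the separate, relaxed molecules of the two sides at ωB97M-V/def2-TZVP//B3LYP-D3(BJ)/def2-SVP in the gas phase came out 12.5 kcal/mol too low.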